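`c1ccc([C:8]#[N+:5][CH2-:6])cc1.C[C:3]#[CH:9]`

Let us start with what stands on the reacting atoms. On one partner a phenyl ring sits on C8, C8 is joined by a triple bond to N5, and N5 carries the methylene carbon C6. N5 bears a formal positive charge and C6 a formal negative one. On the other partner a methyl group sits on C3, and C9 carries one hydrogen. Written out with its labels, the step is `c1ccc([C:8]#[N+:5][CH2-:6])cc1.C[C:3]#[CH:9]>>C[C:3]1=[CH:9][CH2:6][N:5]=[C:8]1c1ccccc1`. Two bonds form: C8-C3 and C6-C9. C3-C9 and C8-N5, triple in the reactants, stand double in the product. The product holds a five-membered ring and carries no formal charges. The phenyl ring and the methyl group end up on neighbouring ring carbons.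

The step drawn here, read from left to right, is a 1,3-dipolar cycloaddition of a nitrile ylide to an alkyne.

Three questions go on the board. How high is the saddle point between these two ends? From which starting point do we count that height? And how far does the number move when we recompute it on the same structures at other levels of theory?

For a start, unless something else is named, barriers are counted from the separated molecules and given in electronic energy, in the gas phase, at ωB97M-V/def2-TZVP//B3LYP-D3(BJ)/def2-SVP. For our step the calculation gives a barrier of 9.8 kcal/mol at ωB97M-V/def2-TZVP//B3LYP-D3(BJ)/def2-SVP in the gas phase, in electronic energy, above the separated molecules.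

Now the starting point. The two partners also meet in a complex, the minimum at the reactant end of the path, and that minimum is a starting point of its own. The same saddle point then carries a barrier of 14.2 kcal/mol at ωB97M-V/def2-TZVP//B3LYP-D3(BJ)/def2-SVP in the gas phase, in electronic energy, above the complex of the two partners. How far apart do the two starting points lie at the level of the geometries? Counted from the complex of the two partners the barrier in electronic energy at B3LYP-D3(BJ)/def2-SVP in the gas phase is 5.5 kcal/mol higher than counted from the separated molecules. One caution: in a basis of this size each partner borrows the other's basis functions once the two are close, which lowers the complex and the transition state by a few kcal/mol against the separated molecules (basis-set superposition).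

We keep the zero in place now and turn to the level of theory. One set of structures, the saddle point and the minima on both sides as optimised at B3LYP-D3(BJ)/def2-SVP, gives a barrier in electronic energy above the separated molecules in the gas phase of 7.2 kcal/mol at B3LYP-D3(BJ)/def2-SVP, 8.7 kcal/mol at B3LYP-D3(BJ)/def2-TZVP, 8.0 kcal/mol at M06-2X/6-31G(d), 10.4 kcal/mol at M06-2X/def2-TZVP and 9.8 kcal/mol at ωB97M-V/def2-TZVP. Three comparisons with the geometries' own level belong beside that row, and we write them down one at a time. We begin here: set against B3LYP-D3(BJ)/def2-SVP, B3LYP-D3(BJ)/def2-TZVP//B3LYP-D3(BJ)/def2-SVP raises the barrier, counted from the separated molecules, by 1.5 kcal/mol; both barriers are in electronic energy in the gas phase. Next, set against B3LYP-D3(BJ)/def2-SVP, M06-2X/6-31G(d)//B3LYP-D3(BJ)/def2-SVP moves the barrier, counted from the separated molecules, by 0.8 kcal/mol: the two values count as about the same; both barriers are in electronic energy in the gas phase. Then, set against B3LYP-D3(BJ)/def2-SVP, M06-2X/def2-TZVP//B3LYP-D3(BJ)/def2-SVP raises the barrier, counted from the separated molecules, by 3.2 kcal/mol; both barriers are in electronic energy in the gas phase.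

Where does the step lead, once the ring stands? The step shows a -84.8 kcal/mol reaction energy at B3LYP-D3(BJ)/def2-SVP in the gas phase, in electronic energy, between the minima at the two ends of the path. It also shows a -89.2 kcal/mol reaction energy at ωB97M-V/def2-TZVP//B3LYP-D3(BJ)/def2-SVP in the gas phase, in electronic energy, between the minima at the two ends of the path.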